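As drawn in `N#CC[C:7]#[CH:5].C[S:4][OH:3]>>C[S@:4](/[CH:5]=[CH:7]/CC#N)=[O:3]`, C5 is the terminal carbon of an alkyne and carries one hydrogen, and C7, its partner in the triple bond, carries a methylene group that joins it to a cyano group. The second molecule is methanesulfenic acid: S4 bears a methyl group and O3, and O3 bears H3. The alkyne supplies the two reacting carbons; the acid supplies the sulfur, the oxygen and the hydrogen on that oxygen. In the one step drawn, H3 passes from O3 to C7: O3-H3 breaks and C7-H3 forms, and in the same step C5-S4 forms. C7-C5, a triple bond in the alkyne, is a double bond in the product, drawn in the (E) form. In that product C5 now bears the sulfur, C7 now bears the former H3, and the sulfur, a stereogenic centre as drawn, carries O3 by a double bond.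

We have computed 43 reactions of this reaction's class ourselves and counted them into a card (a summary in numbers, counted over reactions of one class); as drawn, each of them is a syn addition of a sulfenic acid to an alkyne over five centres, giving the vinyl sulfoxide; these reactions all pair a terminal alkyne with methanesulfenic acid or another sulfenic acid; the card takes, of each reaction, the path that forms the new stereogenic double bond in the (E) form. What changes across the card's reactions: the group on the triple bond and the group on the sulfur of a sulfenic acid; apart from that they are drawn alike. Measured from the separated molecules, every barrier here is an electronic energy at ωB97M-V/def2-TZVP//B3LYP-D3(BJ)/def2-SVP in the gas phase. From 9.9 kcal/mol to 17.8 kcal/mol run the middle eight tenths of the card's barriers; the median of all is 14.5 kcal/mol. For a member left out, the estimate by the others' median lies 2.6 kcal/mol from its calculated barrier on the mean; it comes within two kcal/mol for 42% of the members. The estimate for this reaction is 14.6 kcal/mol: the median of the members beside it. Computed, this reaction's barrier comes to 12.7 kcal/mol. Held against the range that eight in ten of the card's barriers fill, this barrier lies inside it. The estimate is 1.9 kcal/mol too high; this miss is smaller than the card's mean error, 2.6 kcal/mol. At the saddle point, the card has C7-H3 between 1.41 Å and 1.57 Å in eight of ten reactions and estimates 1.49 Å; calculated: 1.55 Å; the card has C5-S4 between 2.28 Å and 2.38 Å in eight of ten reactions and estimates 2.33 Å; calculated: 2.34 Å; the card has O3-H3 between 1.09 Å and 1.19 Å in eight of ten reactions and estimates 1.14 Å; calculated: 1.10 Å.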